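How far along its path does the saddle point of the step `C=CC[N+:3](=[CH2:9])[O-:2].FC(F)(F)[CH:4]=[CH2:5]>>C=CC[N:3]1[CH2:9][C@H:4](C(F)(F)F)[CH2:5][O:2]1` lie, and where does that place the step among others of its class?

The bonds to be made are C9-C4 and O2-C5; of the bonds already present, C9-N3 drops to a single bond and C4-C5 drops to a single bond, and no bond breaks outright. As drawn, from left to right, this step is a 1,3-dipolar cycloaddition of a nitrone to an alkene.

The nitrone is `C=CC[N+:3](=[CH2:9])[O-:2]`. Its reacting atoms form the chain C9, N3, O2. C9 is a methylene end, joined to N3 by a double bond. N3 carries the formal positive charge. O2 is joined to N3 by a single bond, carries the formal negative charge and bears no other group. The third group on N3 is an allyl group, attached through its own methylene carbon, and it therefore stands next to both C9 and O2 on the same atom. The carbon-carbon double bond of that allyl group lies outside the labelled atoms and is drawn unchanged in the product.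

The alkene is `[CH2:5]=[CH:4]C(F)(F)F`. C4 and C5 are joined by the double bond. C4 carries one hydrogen and the trifluoromethyl group, and C5 is a methylene end with two hydrogens. The trifluoromethyl group is the only group on the alkene besides hydrogen.

The drawn connectivity pairs the ends of the two molecules in one particular way: C9-C4 forms at the carbon that bears the trifluoromethyl group, and O2-C5 forms at the methylene end of the alkene. The product is `C=CC[N:3]1[CH2:9][C@H:4](C(F)(F)F)[CH2:5][O:2]1`. Its ring runs N3, C9, C4, C5, O2 and back to N3, and N3-O2 is drawn as a single bond on both sides of the reaction. N3 and O2 carry no formal charge in the product. N3 keeps the allyl group, and C4 keeps the trifluoromethyl group and is drawn as a stereocentre, with C9 and C5 as its ring neighbours. At the saddle point the reacting atoms form a ring of five atoms, and its shape is exo.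

Counted from the complex of the two partners, the energies are electronic, at B3LYP-D3(BJ)/def2-SVP in the gas phase; how far a bond has come is measured by the share made of its change in Wiberg bond order from end to end of the path. 11.0 kcal/mol is the barrier, -26.3 kcal/mol the reaction energy. At the saddle point C9-C4 measures 2.23 Å (bond order 0.36) and O2-C5 measures 2.06 Å (bond order 0.38). The 415 steps of its class, computed alike, have a median of 39% for how far the two forming bonds have come at the saddle point, and eight of ten lie between 30% and 42%; here it is 38% on the mean: this step lies inside that span. These steps split at their median reaction energy, -20.9 kcal/mol: the more downhill half has its saddle points at a median of 37%, the other half at 41%: in this class the bonds have come less far at the saddle points of the more downhill steps; this step is of the more downhill half. Three classes, computed alike and ordered by their median reaction energies, each with that median and, behind it, the median of how far the bonds have come at its saddle points: a 1,3-dipolar cycloaddition of a nitrile imine to an alkyne, 149 steps: -107.9 kcal/mol, 15%; this step's class, 415 steps: -20.9 kcal/mol, 39%; a loss of dihydrogen from a five-membered ring (a 1,4-elimination across the ring), 128 steps: +10.1 kcal/mol, 47%. In this step's class the bonds have come within 9 points of the class's median in eight of ten or more of the steps: so much to allow for on a next step of the class; less far the more downhill that next step is.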